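The forecaster had the drawn structures, the list of bonds that change, the method and the boat shape of the path in question, and it had no calculated number at all. The starting material is `C=CCCC(=C)c1ccc(F)cc1`, written with atom labels as `Fc1ccc([C:7]([CH2:6][CH2:4][CH:5]=[CH2:3])=[CH2:9])cc1`. It is a chain of six carbons with a double bond at each end, and the fluorophenyl ring hangs on C7. On the drawing, the single bond C4-C6 in the middle of the chain breaks. The two far methylene ends are joined as C3-C9 forms. Each double bond moves over by one position. The product, `Fc1ccc([C:7](=[CH2:6])[CH2:9][CH2:3][CH:5]=[CH2:4])cc1`, has the same connectivity as the starting material, with the methylene carbons in different roles.

The forecaster reasoned that an aryl group on a central carbon of the six-atom array should take something off the barrier of the unsubstituted parent. It expected the fluorine across the ring to change very little. The forecaster argued that the boat shape should cost extra compared with the chair, and it concluded that this penalty would outweigh what the aryl group saves. From equal structures on both sides the forecaster inferred that the two ends should have equal energy, so it expected a symmetric or almost symmetric saddle point with the two partial bonds alike in length. The forecaster thought that a boat should keep its partial bonds somewhat stretched, and that the aryl group would stretch both further. On the position of the saddle point along the way, it guessed central.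

Geometry comes before energy. In the optimised saddle point the six reacting atoms form a ring in a boat shape, and the structure carries a single imaginary frequency of 510i cm-1. The bond being made appears as C3-C9 measuring 2.17 Å at the transition state, against C3-C9 measuring 1.54 Å at the product end of the path. The blind forecast of 2.20 Å for C3-C9 at the transition state is 0.03 Å longer than the calculated value and counts as a hit. The bond being given up starts as C4-C6 measuring 1.54 Å at the reactant end of the path, and the calculation has C4-C6 measuring 2.16 Å at the transition state. For this second distance, the forecast of 2.20 Å for C4-C6 is 0.04 Å longer than the calculated value and counts as a hit.

How far has each bond come by that point? A word on definitions: charges are IAO charges and bond orders are Wiberg bond orders in the IAO basis, at B3LYP-D3(BJ)/def2-SVP. By this count C3-C9 stands at 44% of its change in bond order at the transition state, and C4-C6 stands at 56% of its change in bond order. Across the pair, on average the two forming and breaking bonds stand at 50% of their change in bond order. The four bonds of the two three-carbon pieces sit between single and double: C5-C4 with a bond order of 1.46 and C3-C5 with a bond order of 1.46 on the unsubstituted side, C6-C7 with a bond order of 1.40 and C7-C9 with a bond order of 1.41 on the side with the aryl group. As to where the saddle point lies, the blind forecast that the transition state would be central holds: the saddle point is central.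

That leaves the energies, and here energies are given in free energy (harmonic, 1 atm) at PBE0-D3(BJ)/def2-SVP//B3LYP-D3(BJ)/def2-SVP in the gas phase, unless something else is named, and a barrier is counted from the minimum at the reactant end of the path. Between start and finish the computed balance is a -0.1 kcal/mol reaction energy in free energy (harmonic, 1 atm) between the minima at the two ends of the path at PBE0-D3(BJ)/def2-SVP//B3LYP-D3(BJ)/def2-SVP in the gas phase. A change of method moves the height of the climb: one alternative has a barrier of 38.2 kcal/mol in free energy (harmonic, 1 atm) above the minimum at the reactant end of the path at B3LYP-D3(BJ)/def2-SVP in the gas phase. Another has a barrier of 44.5 kcal/mol in free energy (harmonic, 1 atm) above the minimum at the reactant end of the path at ωB97M-V/def2-TZVP//B3LYP-D3(BJ)/def2-SVP in the gas phase. The climb over the boat saddle point then comes out as a barrier of 40.6 kcal/mol in free energy (harmonic, 1 atm) above the minimum at the reactant end of the path at PBE0-D3(BJ)/def2-SVP//B3LYP-D3(BJ)/def2-SVP in the gas phase. The blind forecast of 38.0 kcal/mol for the barrier in free energy (harmonic, 1 atm) above the minimum at the reactant end of the path at PBE0-D3(BJ)/def2-SVP//B3LYP-D3(BJ)/def2-SVP in the gas phase lies 2.6 kcal/mol under the calculated value.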